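I start with the drawing: `O=C/[CH:6]=[CH:5]\[CH2:8][O:4][C:1](C(F)(F)F)=[NH:9]>>O=C[C@@H:6]([NH:9][C:1](C(F)(F)F)=[O:4])[CH:5]=[CH2:8]`. The trifluoromethyl group sits on C1. C1 carries O4 and N9. The aldehyde group sits on C6, at one end of the C5-C6 double bond. O4 is bonded to C8, a methylene end joined to C5.

As drawn, from left to right, this step is a [3,3]-sigmatropic rearrangement of an allylic imidate to an amide (the Overman type).

I list the changes now. N9-C6 forms. O4-C8 breaks. C1-O4 rises to a double bond, and N9-C1 drops to a single bond. C8-C5 rises to a double bond, and C5-C6 drops to a single bond. At the transition state the reacting atoms form a ring of six atoms, in a chair.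

How high should this climb be? The forecaster reasoned that the trifluoromethyl group would make C1 electron-poor and help the oxygen leave C8. The forecaster expected the aldehyde to polarize the double bond and make C6 electrophilic, which is a mistake: the aldehyde makes the β carbon, C5, the electrophilic one. On that mistaken premise, the forecaster thought that the attack of nitrogen on C6 would have some conjugate-addition character and a reduced barrier.

And the end of the step? The forecaster reasoned that turning an imidate into an amide should be strongly favourable. The forecaster argued that the new carbon-oxygen double bond would be much stronger than the carbon-nitrogen double bond it replaces. Against this, the forecaster expected a cost from the conjugation lost between aldehyde and alkene. The forecaster judged that a monosubstituted alkene in place of a disubstituted one would count against the product too.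

Now I need energies. Unless the sentence names something else, read every energy as electronic energy at ωB97M-V/def2-TZVP on geometries from B3LYP-D3(BJ)/def2-SVP in the gas phase and every barrier as measured from the reactant at its lowest located minimum.

I begin with the bare electronic energy. The calculation finds a barrier that comes to 41.9 kcal/mol above the reactant at its lowest located minimum, in electronic energy at ωB97M-V/def2-TZVP//B3LYP-D3(BJ)/def2-SVP in the gas phase. The blind forecast of 27.0 kcal/mol for the barrier in electronic energy above the reactant at its lowest located minimum at ωB97M-V/def2-TZVP//B3LYP-D3(BJ)/def2-SVP in the gas phase turned out 14.9 kcal/mol too low.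

Now I go through the kinds of energy, one at a time. Zero-point energy is the vibrational energy that a molecule keeps even at absolute zero. With that term in, I write down a barrier that comes to 40.7 kcal/mol above the reactant at its lowest located minimum, in electronic energy with zero-point energy at ωB97M-V/def2-TZVP//B3LYP-D3(BJ)/def2-SVP in the gas phase. Enthalpy is my next stop, with a barrier that comes to 40.4 kcal/mol above the reactant at its lowest located minimum, in enthalpy at ωB97M-V/def2-TZVP//B3LYP-D3(BJ)/def2-SVP in the gas phase. For free energy I note a barrier that comes to 42.2 kcal/mol above the reactant at its lowest located minimum, in free energy (harmonic, 1 atm) at ωB97M-V/def2-TZVP//B3LYP-D3(BJ)/def2-SVP in the gas phase. The treatment of the low modes brings a barrier that comes to 41.7 kcal/mol above the reactant at its lowest located minimum, in free energy (low modes after Grimme, 1 atm) at ωB97M-V/def2-TZVP//B3LYP-D3(BJ)/def2-SVP in the gas phase. I switch the standard state and read a barrier that comes to 42.2 kcal/mol above the reactant at its lowest located minimum, in free energy (harmonic, 1 M) at ωB97M-V/def2-TZVP//B3LYP-D3(BJ)/def2-SVP in the gas phase. The same switch on the low-mode treatment brings a barrier that comes to 41.7 kcal/mol above the reactant at its lowest located minimum, in free energy (low modes after Grimme, 1 M) at ωB97M-V/def2-TZVP//B3LYP-D3(BJ)/def2-SVP in the gas phase.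

Next I keep the geometries and change the level. The barrier in electronic energy above the reactant at its lowest located minimum in the gas phase, always with the saddle point and the minima on both sides as optimised at B3LYP-D3(BJ)/def2-SVP, comes to 36.0 kcal/mol at B3LYP-D3(BJ)/def2-SVP, 43.2 kcal/mol at M06-2X/6-311+G(d,p), 40.0 kcal/mol at PBE0-D3(BJ)/def2-SVP, 39.7 kcal/mol at PBE0-D3(BJ)/def2-TZVP and 41.9 kcal/mol at ωB97M-V/def2-TZVP.

I check each one against the geometry's own level. Set against B3LYP-D3(BJ)/def2-SVP, M06-2X/6-311+G(d,p)//B3LYP-D3(BJ)/def2-SVP raises the barrier, counted from the reactant at its lowest located minimum, by 7.2 kcal/mol; both barriers are in electronic energy in the gas phase. Set against B3LYP-D3(BJ)/def2-SVP, PBE0-D3(BJ)/def2-SVP//B3LYP-D3(BJ)/def2-SVP raises the barrier, counted from the reactant at its lowest located minimum, by 4.0 kcal/mol; both barriers are in electronic energy in the gas phase. Set against B3LYP-D3(BJ)/def2-SVP, PBE0-D3(BJ)/def2-TZVP//B3LYP-D3(BJ)/def2-SVP raises the barrier, counted from the reactant at its lowest located minimum, by 3.7 kcal/mol; both barriers are in electronic energy in the gas phase.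

One last variation remains. At B3LYP-D3(BJ)/def2-SVP, in electronic energy, a conductor-like polarizable continuum model of acetonitrile in place of the gas phase lowers the barrier, counted from the reactant at its lowest located minimum, by 1.7 kcal/mol. At B3LYP-D3(BJ)/def2-SVP, in electronic energy, the SMD (solvation model based on density) continuum model of acetonitrile in place of the gas phase lowers the barrier, counted from the reactant at its lowest located minimum, by 2.2 kcal/mol. At B3LYP-D3(BJ)/def2-SVP, in electronic energy, a conductor-like polarizable continuum model of toluene in place of the gas phase moves the barrier, counted from the reactant at its lowest located minimum, by 0.9 kcal/mol: the two values count as about the same.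

Where does the step lead? The path ends with a -25.8 kcal/mol reaction energy between the minima at the two ends of the path, in electronic energy at ωB97M-V/def2-TZVP//B3LYP-D3(BJ)/def2-SVP in the gas phase. I also have a -25.4 kcal/mol reaction energy between the minima at the two ends of the path, in electronic energy at B3LYP-D3(BJ)/def2-SVP in the gas phase. I finish with a -15.3 kcal/mol reaction energy between the reactant and the product, each at its lowest located minimum, in electronic energy at ωB97M-V/def2-TZVP//B3LYP-D3(BJ)/def2-SVP in the gas phase. The blind forecast of -14.0 kcal/mol for the reaction energy in electronic energy between the reactant and the product, each at its lowest located minimum at ωB97M-V/def2-TZVP//B3LYP-D3(BJ)/def2-SVP in the gas phase turned out 1.3 kcal/mol too high, which counts as a hit.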